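Which of the two orientations in which nitrous oxide can add across an internal alkyne has the lower barrier, and what sets their transition states apart?

The answer starts from the drawn structures. The alkyne `C[C:1]#[C:6]Cc1ccccc1` bears a methyl group on C1 and a benzyl group on C6, and a methylene stands between the phenyl ring and C6. The partner `[N-:7]=[N+:4]=[O:9]` is a chain of three atoms, with N7 at one end, N4 in the middle and O9 at the other end. N4 carries a formal positive charge and N7 a formal negative charge. Either end of this chain can bond to either alkyne carbon, so there is a fork.

Path 1 is `[N-:7]=[N+:4]=[O:9].C[C:1]#[C:6]Cc1ccccc1>>C[c:1]1[o:9][n:4][n:7][c:6]1Cc1ccccc1`. Its two new bonds are O9-C1 and N7-C6, and the oxygen ends up on the carbon bearing the methyl group. Path 2 is `[N-:7]=[N+:4]=[O:9].C[C:1]#[C:6]Cc1ccccc1>>C[c:1]1[n:7][n:4][o:9][c:6]1Cc1ccccc1`. Its two new bonds are O9-C6 and N7-C1, and the oxygen ends up on the carbon bearing the benzyl group. The two products, `C[c:1]1[o:9][n:4][n:7][c:6]1Cc1ccccc1` and `C[c:1]1[n:7][n:4][o:9][c:6]1Cc1ccccc1`, are isomers with the same five ring atoms O9, N4, N7, C1 and C6. No atom leaves on either path, and N4 stands between O9 and N7 in both rings.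

From the structures alone, the two alkyne carbons should be near twins. The forecaster reasoned that methyl and benzyl were saturated alkyl donors of similar strength. The forecaster argued that the methylene would insulate the phenyl ring from the triple bond. The forecaster judged that the remaining effects would be weak, because the two groups differed so little. The forecaster expected that the two barriers would come out about the same.

Energies are given in electronic energy at ωB97M-V/def2-TZVP//B3LYP-D3(BJ)/def2-SVP in the gas phase and a barrier is counted from the separated molecules, unless something else is named. As to the heights of the two barriers, the blind forecast that the two barriers would come out about the same holds: the barrier in electronic energy above the separated molecules at ωB97M-V/def2-TZVP//B3LYP-D3(BJ)/def2-SVP in the gas phase on path 1, 28.4 kcal/mol, and that on path 2, 28.6 kcal/mol, are about the same.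

The reacting atoms form a ring of five atoms at the transition state on both paths. The question there is how long the two new bonds are. The optimised structure on path 1 has 2.19 Å for O9-C1 and 2.04 Å for N7-C6 at the transition state of path 1. The computed structure on path 2 shows 2.18 Å for O9-C6 and 2.05 Å for N7-C1 at the transition state of path 2.

Now the two barriers go side by side. In the calculation, the barrier in electronic energy above the separated molecules at ωB97M-V/def2-TZVP//B3LYP-D3(BJ)/def2-SVP in the gas phase of path 2 and that of path 1 lie 0.2 kcal/mol apart, which counts as about the same. Path 1 and path 2 lie too close to name a winner.

Next comes what the two transition states have in common and where they part. Charges are IAO charges and bond orders are Wiberg bond orders in the IAO basis, at B3LYP-D3(BJ)/def2-SVP. On the position along the reaction coordinate, the transition state is early in both paths. The two paths are about the same in the charge on O9 and the charge on N7, all at the transition state.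

The alkyne carbons are the atoms left to compare. The carbon taking O9 is C1 on path 1 and C6 on path 2, and the carbon taking N7 is C6 on path 1 and C1 on path 2. Path 1 carries C1 with a charge of 0.01 e at the transition state of path 1 and C6 with a charge of -0.05 e. Path 2 carries C6 with a charge of 0.00 e at the transition state of path 2 and C1 with a charge of -0.03 e.

The two isomeric rings at the far side of the fork are the next thing to compare. For these products, the reaction energy in electronic energy between the separate, relaxed molecules of the two sides at ωB97M-V/def2-TZVP//B3LYP-D3(BJ)/def2-SVP in the gas phase on path 1, -47.1 kcal/mol, and that on path 2, -46.2 kcal/mol, are about the same.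

A last check repeats the comparison of the barriers with the energies of the geometry optimisation. In that calculation, the barrier in electronic energy above the separated molecules at B3LYP-D3(BJ)/def2-SVP in the gas phase on path 1, 23.0 kcal/mol, and that on path 2, 23.3 kcal/mol, are about the same.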